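`CC(=O)/[CH:2]=[CH:8]/C(C)C.FC(F)(F)[C:1](=[O:5])[O:3][OH:7]`

Start with what you can read off the drawing. C2 carries an acetyl group, C8 carries an isopropyl group, and a double bond joins C2 to C8. In the other molecule, C1 carries a trifluoromethyl group, the carbonyl oxygen O5 and the oxygen O3. O3 is joined to O7, and O7 carries H7. Here is the reaction as drawn: `CC(=O)/[CH:2]=[CH:8]/C(C)C.FC(F)(F)[C:1](=[O:5])[O:3][OH:7]>>CC(=O)[C@@H:2]1[C@@H:8](C(C)C)[O:7]1.FC(F)(F)[C:1]([OH:5])=[O:3]`.

As drawn, from left to right, this step is an epoxidation of an alkene by a peracid (the Prilezhaev reaction).

Now count what has to change. Three bonds form: C2-O7, C8-O7 and H7-O5. Two bonds break: O7-H7 and O7-O3. You can also see from the drawing that C2-C8 drops to a single bond. On the acid side, O3-C1 rises to a double bond and C1-O5 drops to a single bond.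

What would you expect from these structures alone? The forecaster reasoned that the acetyl group on C2 would pull electron density out of the double bond. It argued that the trifluoromethyl group on C1 would make the peracid strongly electrophilic. The forecaster judged that these two effects would offset each other in the barrier. It reasoned that H7-O5 would change before O7-O3 because breaking the oxygen-oxygen bond should cost the most. The forecaster expected a central transition state. It pictured the bonds changing in one continuous motion, so it expected a single stage.

Now to the calculation. Energies are given in electronic energy at B3LYP-D3(BJ)/def2-SVP in the gas phase and a barrier is counted from the complex of the two partners, unless something else is named. By bond order is meant the Wiberg bond order in the IAO basis.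

Look at O7 and the bonds around it: 26% into the stretch of the path in which the bonds change, the electronic energy at B3LYP-D3(BJ)/def2-SVP in the gas phase stands at 13.9 kcal/mol above the complex of the two partners; C2-O7 is 2.18 Å long (bond order 0.21), C8-O7 is 2.22 Å long (0.19), H7-O5 is 1.74 Å long (0.11), O7-H7 is 1.00 Å long (0.75), O7-O3 is 1.73 Å long (0.63).

Where does the transition state lie? 33% of the stretch of the path in which the bonds change lies before the transition state.

How high does the path go? The calculation gives a 22.6 kcal/mol barrier above the complex of the two partners, in electronic energy at ωB97M-V/def2-TZVP//B3LYP-D3(BJ)/def2-SVP in the gas phase. Beside it stands a 14.3 kcal/mol barrier above the complex of the two partners, in electronic energy at B3LYP-D3(BJ)/def2-SVP in the gas phase. The blind forecast of 12.0 kcal/mol for the barrier in electronic energy above the complex of the two partners at B3LYP-D3(BJ)/def2-SVP in the gas phase lies 2.3 kcal/mol under the calculated value.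

As for the character of the saddle point, the blind forecast that the transition state would be central does not hold: at the transition state the several forming and breaking bonds stand, on average, at 24% of their change in bond order; under 40% counts as early and over 60% as late, so it is early; the per cent of the stretch measures something else, the place on the way. Compare C2-O7 with C8-O7, then O7-O3 with H7-O5. At the transition state, C2-O7 and C8-O7 are about equally far along, and at the transition state, H7-O5 is less advanced than O7-O3.

Do the bonds change together or one after the other? The blind forecast that H7-O5 would change before O7-O3 along the path does not hold: along the path H7-O5 lags behind O7-O3. Now the stretch itself, bond by bond: O7-O3 reaches half of its change at 37% of the stretch of the path in which the bonds change; C2-O7 reaches half of its change at 50% of that stretch; C8-O7 reaches half of its change at 55% of that stretch. Turn to the proton H7: H7-O5 reaches half of its change at 88% of that stretch, and O7-H7 reaches half of its change at 88% of that stretch. Along the path H7-O5 and O7-H7 change together.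

And how many stages does that make? The blind forecast that the path would run in one stage holds: the path has a single stage.

Now follow H7 on its way to O5: 99% into the stretch of the path in which the bonds change, the electronic energy at B3LYP-D3(BJ)/def2-SVP in the gas phase stands at 31.3 kcal/mol below the complex of the two partners; C2-O7 is 1.50 Å long (bond order 0.88), C8-O7 is 1.59 Å long (0.83), H7-O5 is 1.10 Å long (0.63), O7-H7 is 1.52 Å long (0.22), O7-O3 is 2.37 Å long (0.02). The path goes on beyond the point at 99% of that stretch: the energy there is still 27.9 kcal/mol above the minimum at the product end of the path. The step comes with a -59.2 kcal/mol reaction energy between the minima at the two ends of the path, in electronic energy at B3LYP-D3(BJ)/def2-SVP in the gas phase.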